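`O=[N+]([O-])/[CH:9]=[CH:6]/[CH:7]=[CH2:5].C/[N:4]=[CH:8]/C1CCC1`

The question is how high the barrier of this step stands at each of four levels of theory on the same geometries, and what shift each single-point level shows against the level that optimised those geometries.

The nitro group sits on C9, which opens the chain of C9, C6, C7 and C5, and C5 at the other end is a methylene end. In the other molecule, N4 carries a methyl group, and C8, doubly bonded to N4, carries the cyclobutyl group. The reaction as drawn is `O=[N+]([O-])/[CH:9]=[CH:6]/[CH:7]=[CH2:5].C/[N:4]=[CH:8]/C1CCC1>>C[N:4]1[C@@H:9]([N+](=O)[O-])[CH:6]=[CH:7][CH2:5][C@@H:8]1C1CCC1`. As drawn, from left to right, this step is a hetero-Diels-Alder reaction of a diene with a heterodienophile.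

Two bonds form, C5-C8 and C9-N4, and the product contains a six-membered ring of N4, C9, C6, C7, C5 and C8. C7-C6 rises to a double bond. C5-C7 drops to a single bond, C6-C9 drops to a single bond and C8-N4 drops to a single bond. The transition state of this calculation, with six reacting atoms in its ring, is exo.

The saddle point and the minima on both sides were optimised at B3LYP-D3(BJ)/def2-SVP in the gas phase, and each other level is a single point on those geometries. How high is the barrier at the level that optimised them, and what is the reaction energy? What do the other levels give, and how far does each barrier lie from that value?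

The setting, unless another is named: electronic energy, B3LYP-D3(BJ)/def2-SVP, the gas phase, with a barrier measured from the separated molecules. The calculation gives a barrier of 16.3 kcal/mol at B3LYP-D3(BJ)/def2-SVP in the gas phase, in electronic energy, above the separated molecules. For the step from end to end, it has a reaction energy of -36.4 kcal/mol at B3LYP-D3(BJ)/def2-SVP in the gas phase, in electronic energy, between the separate, relaxed molecules of the two sides.

The first single point is B3LYP-D3(BJ)/6-31G(d). This calculation has a barrier of 17.3 kcal/mol at B3LYP-D3(BJ)/6-31G(d)//B3LYP-D3(BJ)/def2-SVP in the gas phase, in electronic energy, above the separated molecules. Beside that barrier stands a reaction energy of -33.7 kcal/mol at B3LYP-D3(BJ)/6-31G(d)//B3LYP-D3(BJ)/def2-SVP in the gas phase, in electronic energy, between the separate, relaxed molecules of the two sides. In electronic energy in the gas phase, the change from B3LYP-D3(BJ)/def2-SVP to B3LYP-D3(BJ)/6-31G(d)//B3LYP-D3(BJ)/def2-SVP moves the barrier, counted from the separated molecules, by 1.0 kcal/mol: the two values count as about the same.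

Two single points remain, M06-2X/6-311+G(d,p) and M06-2X/def2-TZVP. Taking them in that order, the computed values begin with a barrier of 18.4 kcal/mol at M06-2X/6-311+G(d,p)//B3LYP-D3(BJ)/def2-SVP in the gas phase, in electronic energy, above the separated molecules. With it comes a reaction energy of -39.1 kcal/mol at M06-2X/6-311+G(d,p)//B3LYP-D3(BJ)/def2-SVP in the gas phase, in electronic energy, between the separate, relaxed molecules of the two sides. In electronic energy in the gas phase, the change from B3LYP-D3(BJ)/def2-SVP to M06-2X/6-311+G(d,p)//B3LYP-D3(BJ)/def2-SVP raises the barrier, counted from the separated molecules, by 2.1 kcal/mol.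

The last single point yields a barrier of 20.7 kcal/mol at M06-2X/def2-TZVP//B3LYP-D3(BJ)/def2-SVP in the gas phase, in electronic energy, above the separated molecules. Its counterpart for the whole step is a reaction energy of -36.1 kcal/mol at M06-2X/def2-TZVP//B3LYP-D3(BJ)/def2-SVP in the gas phase, in electronic energy, between the separate, relaxed molecules of the two sides. In electronic energy in the gas phase, the change from B3LYP-D3(BJ)/def2-SVP to M06-2X/def2-TZVP//B3LYP-D3(BJ)/def2-SVP raises the barrier, counted from the separated molecules, by 4.4 kcal/mol.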